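`C=[C:4]([CH:2]=O)[CH2:8][O:7]N`

C4, the central reacting carbon, carries three groups as drawn: a terminal methylene group by a double bond, the aldehyde carbon C2 and the methylene carbon C8. C8 in turn bears O7, and O7 bears an amino group: `C=[C:4]([CH:2]=O)[CH2:8][O:7]N>>C=[C:4]=[CH2:8].N[O:7][CH:2]=O`. The class of this step gathers steps that start from one molecule, drawn from two public data sets and recomputed alike, in each of which, as here, a carbon-oxygen bond forms, a carbon-carbon bond breaks, a carbon-oxygen bond breaks and a carbon-carbon single bond becomes a double bond. The class takes in which changing bonds share an atom and leaves out all else in a structure; in size the members go up to 10 non-hydrogen atoms. The reactant is one open-chain molecule, with no ring and no formal charge as drawn. C2 holds the aldehyde oxygen and one hydrogen, C8 holds two hydrogens, and C4 bears no hydrogen at all. Along the chain, O7 stands two bonds from C4 and three bonds from C2. In this step the C8-O7 bond breaks and O7 finds a new partner as the C2-O7 bond forms. The C4-C2 bond breaks, which takes the aldehyde carbon off the central carbon, and C8-C4 rises to a double bond. At the saddle point the reacting atoms C2, C4, C8 and O7 form a ring of four atoms. One molecule gives two: allene, `C=[C:4]=[CH2:8]`, in which C4 now has a double bond to each of its two carbon neighbours, and `N[O:7][CH:2]=O`, in which C2 is bonded to O7 in place of C4. Both barriers are electronic energies in the gas phase, counted from the minimum at the reactant end of the path, on geometries from B3LYP-D3(BJ)/def2-SVP. 73.6 kcal/mol at M06-2X/def2-TZVP, 72.2 kcal/mol at ωB97M-V/def2-TZVP: this step's barrier moves by -1.4 kcal/mol between the two. Over 343 steps of the class, computed alike, that change has a median of -2.2 kcal/mol; its middle eight tenths run from -3.1 kcal/mol to -0.5 kcal/mol: this step lies inside that span. For a next step computed alike expect the barrier at ωB97M-V/def2-TZVP within 1.7 kcal/mol of its barrier at M06-2X/def2-TZVP plus the class's median: it held in eight of ten or more of these steps. With nothing added this step's barriers at M06-2X/def2-TZVP and at ωB97M-V/def2-TZVP lie 1.4 kcal/mol apart; the class's median added gives a sum of 71.4 kcal/mol, 0.8 kcal/mol away: within the allowance. This step is itself among the 343 steps counted.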